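`C1C[C@@H:8]([N:4]=[N+:9]=[N-:2])[C:5](C2CC2)=[CH:3]C1`

N2-C3 has to form and N4-C8 has to break in `C1C[C@@H:8]([N:4]=[N+:9]=[N-:2])[C:5](C2CC2)=[CH:3]C1>>C1C[CH:8]=[C:5](C2CC2)[C@@H:3]([N:2]=[N+:9]=[N-:4])C1`. I read the left side first. The ring has six carbons. C8 bears the azide chain through N4, and the chain runs N4, N9, N2. C5 bears the cyclopropyl group and is doubly bonded to C3. On the right side the chain hangs from C3 through N2, and N4 is its free end. So the chain has moved across the three ring carbons C8, C5 and C3. C8-C5 rises to a double bond, and C5-C3 drops to a single bond. The cyclopropyl group stays on C5.

As drawn, from left to right, this step is a [3,3]-sigmatropic shift of an allylic azide (Winstein rearrangement).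

The two sides of this step are mirror images of one molecule, which a drawing without stereo marks does not show: the step is degenerate.

I have the structures, so I turn to the energy. The saddle point and the minima on both sides were optimised at B3LYP-D3(BJ)/def2-SVP, and I keep those geometries from here on. Each other level is a single point on them. How high is the barrier at the geometry's own level? What do the other levels give for this saddle point? How far does each one stand from the geometry's own level?

One convention comes before any number: barriers are counted from the reactant at its lowest located minimum; unless something else is named they are given in electronic energy, in the gas phase, at B3LYP-D3(BJ)/def2-SVP. I begin at the geometry's own level, where this step has a barrier in electronic energy above the reactant at its lowest located minimum at B3LYP-D3(BJ)/def2-SVP in the gas phase that comes to 23.9 kcal/mol.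

Next I change the basis set alone. That gives a barrier in electronic energy above the reactant at its lowest located minimum at B3LYP-D3(BJ)/def2-TZVP//B3LYP-D3(BJ)/def2-SVP in the gas phase that comes to 21.7 kcal/mol. Then I keep this basis set and change the functional. The calculation now arrives at a barrier in electronic energy above the reactant at its lowest located minimum at PBE0-D3(BJ)/def2-TZVP//B3LYP-D3(BJ)/def2-SVP in the gas phase that comes to 25.1 kcal/mol. Finally I take a third functional, back on the basis set of the geometry. With it, this saddle point has a barrier in electronic energy above the reactant at its lowest located minimum at ωB97X-D/def2-SVP//B3LYP-D3(BJ)/def2-SVP in the gas phase that comes to 30.6 kcal/mol.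

Now the two sides of the step. What separates them in energy? I write down a 0.0 kcal/mol reaction energy in electronic energy between the separate, relaxed molecules of the two sides at B3LYP-D3(BJ)/def2-SVP in the gas phase. Beside it I set a -0.1 kcal/mol reaction energy in electronic energy between the separate, relaxed molecules of the two sides at B3LYP-D3(BJ)/def2-TZVP//B3LYP-D3(BJ)/def2-SVP in the gas phase. The next entry is a -0.1 kcal/mol reaction energy in electronic energy between the separate, relaxed molecules of the two sides at PBE0-D3(BJ)/def2-TZVP//B3LYP-D3(BJ)/def2-SVP in the gas phase. My list closes with a 0.1 kcal/mol reaction energy in electronic energy between the separate, relaxed molecules of the two sides at ωB97X-D/def2-SVP//B3LYP-D3(BJ)/def2-SVP in the gas phase.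

I return to the barrier and measure each level against the geometry's own, in the order I used before. Going from B3LYP-D3(BJ)/def2-SVP to B3LYP-D3(BJ)/def2-TZVP//B3LYP-D3(BJ)/def2-SVP, in electronic energy in the gas phase, lowers the barrier, counted from the reactant at its lowest located minimum, by 2.2 kcal/mol. On to the second comparison: going from B3LYP-D3(BJ)/def2-SVP to PBE0-D3(BJ)/def2-TZVP//B3LYP-D3(BJ)/def2-SVP, in electronic energy in the gas phase, raises the barrier, counted from the reactant at its lowest located minimum, by 1.2 kcal/mol. And for the third, going from B3LYP-D3(BJ)/def2-SVP to ωB97X-D/def2-SVP//B3LYP-D3(BJ)/def2-SVP, in electronic energy in the gas phase, raises the barrier, counted from the reactant at its lowest located minimum, by 6.7 kcal/mol.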